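How high is the barrier for `c1c(cc2c([C@H](C[N:6](C3CCC4(OCCO4)CC3)CC2)O)c1)O.C(NC)([CH2:1][Cl:4])=O>>CNC(=O)[CH2:1][N@@+:6]1(C2CCC3(CC2)OCCO3)CCc2cc(O)ccc2[C@@H](O)C1.[Cl-:4]`, and how long are N6-C1 and C1-Cl4 at the saddle point?

The forecaster thought that the lone pair of N6 would attack C1 from the back and that chloride would leave from C1. The change drawn is an SN2 attack on an alkyl halide by a tertiary amine. Look at the drawing with that in mind. On the left stand the substrate and the chloroacetamide, both neutral; on the right stand a positively charged quaternary nitrogen and a chloride anion. N6-C1 forms and C1-Cl4 breaks.

The forecaster reasoned that two neutral partners becoming an ion pair would have to pay for the charge separation almost entirely through attraction within the pair. It expected that cost to weigh on the barrier. Several features should pull the barrier down. The forecaster argued that the trialkyl amine N6 would be basic and polarisable enough to help. It reasoned that the amide carbonyl would activate C1 by mixing its acceptor orbital with the breaking bond. It pictured the amide hydrogen reaching toward the departing chloride to stabilise it. The forecaster judged that the ketal-bearing cyclohexyl-type substituent and the seven-membered ring would make a quaternary centre costly. The forecaster weighed these effects against each other and fixed on one value for the barrier. It expected C1-Cl4 to be stretched well beyond its normal length. It expected N6-C1 to be largely but not fully formed, with the same substituents keeping the nitrogen somewhat away.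

Both geometries and energies stem from a neural network potential named OrbMol v2. As for the energies, the measure is gas-phase electronic energy, from the complex of both partners, unless said otherwise. For this step the computation returns a barrier of 30.7 kcal/mol. The blind guess of 24.0 kcal/mol for the barrier ended up 6.7 kcal/mol too low. The barrier belongs to a single initial conformer.

How straight is the line through the three reacting atoms? The optimised saddle point has N6-C1-Cl4 at 169° in the transition state.

How far have the two bonds changed there? Here GFN2-xTB supplied charges and Wiberg bond orders. The saddle point carries a bond order of 0.49 for C1-Cl4 in the transition structure and a bond order of 0.36 for N6-C1.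

Take the bond that breaks. The chloroacetamide shows C1-Cl4 measuring 1.79 Å at the reactant end of the path, and the saddle point shows C1-Cl4 of length 2.32 Å in the transition structure. The forecast of 2.35 Å for C1-Cl4 turned out 0.03 Å too long.

Now the bond that forms. The product has N6-C1 of length 1.51 Å at the product end of the path, and the saddle point has N6-C1 measuring 2.04 Å at the transition state. The forecast of 2.05 Å for N6-C1 was 0.01 Å too long. The potential imitates ωB97M-V/def2-TZVPD.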